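Let us start with what sits on the board. A forecaster here would have the drawing and the list of changing bonds, and would have no computed number at all. We write the step down: `FC(F)(F)[C:8]1=[C:4](c2ncco2)[C:3](=[O:6])[C:2](=[O:9])[O:5]1>>[O+:9]#[C-:2].FC(F)(F)[C:8](=[O:5])[C:4](c1ncco1)=[C:3]=[O:6]`.

The step drawn here, read from left to right, is a loss of carbon monoxide from a furan-2,3-dione to an alpha-oxoketene.

We read the drawing together. The reactant is a five-membered ring. In it C2 carries the carbonyl oxygen O9, C3 carries the carbonyl oxygen O6, and O5 links C2 to C8. C8 bears the trifluoromethyl group, C4 bears the oxazole ring, and C4 and C8 share the ring double bond. Two bonds must break, O5-C2 and C2-C3, and C2 leaves with O9 as carbon monoxide. In the open chain that stays behind, O5-C8 rises to a double bond, C3-C4 rises to a double bond and C4-C8 drops to a single bond, while in the departing carbon monoxide C2-O9 rises to a triple bond.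

How would somebody reason from this alone? The forecaster reasoned that the oxazole ring on C4 would conjugate with the developing ketene. That conjugation should favour the carbon-carbon cleavage and should keep C2-C3 from stretching excessively. The forecaster argued, mistakenly, that the trifluoromethyl group on C8 would leave O5 less willing to hold electron density, when this electron-withdrawing group in fact makes O5 better able to bear negative charge. It concluded that O5-C2 should be the more stretched of the two bonds at the transition state. The forecaster pictured a central transition state with both breaking bonds stretched beyond their equilibrium lengths. The forecaster guessed a length for each of these bonds and a height for the barrier.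

Now we open the calculation and take the two bonds to C2 in turn. The computed path starts with O5-C2 at 1.39 Å at the reactant end of the path and then reaches O5-C2 at 2.14 Å at the transition state. The forecast of 2.00 Å for O5-C2 was 0.14 Å too short, which counts as a hit.

We move to the carbon-carbon bond. The optimised structures give C2-C3 at 1.56 Å at the reactant end of the path and then C2-C3 at 2.06 Å at the transition state. The forecast of 1.85 Å for C2-C3 was 0.21 Å too short.

How much bonding remains at that point? We turn now to bond orders, and bond orders are Wiberg bond orders in the IAO basis and charges are IAO charges. The two breaking bonds stand at an O5-C2 bond order of 0.20 at the transition state and a C2-C3 bond order of 0.37. Counted from end to end of the path, O5-C2 has made 80% of its change in bond order, and C2-C3 has made 57% of its change in bond order. As for the sequence, along the path O5-C2 changes before C2-C3. The path runs in one stage, with a synchronicity of 0.83 at the transition state. The two breaking bonds have made 69% of their change in bond order on average at the transition state. The blind forecast that the transition state would be central does not hold: the transition state is late.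

We look next at the remaining bonds on the board. The chain carries an O5-C8 bond order of 1.65 at the transition state, a C3-C4 bond order of 1.36 and a C4-C8 bond order of 1.19. The departing carbon has a C2-O9 bond order of 2.43, and the ketene carbonyl shows a C3-O6 bond order of 1.99.

We can follow the two carbons that part company through their charges as well. The leaving carbon appears as C2 with a charge of 0.47 e at the reactant end of the path and then C2 with a charge of 0.29 e at the transition state. The neighbouring carbon shows C3 with a charge of 0.31 e at the reactant end of the path and then C3 with a charge of 0.44 e at the transition state.

That leaves us with the energy, and we need a convention for it. Barriers are counted from the reactant at its lowest located minimum; unless something else is named they are given in electronic energy, in the gas phase, at B3LYP-D3(BJ)/def2-SVP. For the whole step the calculation has a reaction energy of 17.9 kcal/mol in electronic energy between the separate, relaxed molecules of the two sides at B3LYP-D3(BJ)/def2-SVP in the gas phase. The climb comes out as a 27.2 kcal/mol barrier in electronic energy above the reactant at its lowest located minimum at B3LYP-D3(BJ)/def2-SVP in the gas phase. The blind forecast of 30.0 kcal/mol for the barrier in electronic energy above the reactant at its lowest located minimum at B3LYP-D3(BJ)/def2-SVP in the gas phase was 2.8 kcal/mol too high. This step's reaction energy is better taken from ωB97M-V/def2-TZVP, which on the same geometries gives +9.5 kcal/mol.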